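Look at what sits on the reacting atoms of the reactant, `ClC(Cl)(Cl)[C:7]([O:1][C@H:6](C1OCCO1)[CH:5]=[CH2:8])=[NH:3]`: a trichloromethyl group on C7, and on C6 a dioxolane ring beside a vinyl group made of C5 and C8. The product is `ClC(Cl)(Cl)[C:7](=[O:1])[NH:3][CH2:8]/[CH:5]=[CH:6]\C1OCCO1`. As drawn, from left to right, this step is a [3,3]-sigmatropic rearrangement of an allylic imidate to an amide (the Overman type).

What do you have on the left? An imidate. C7 carries the trichloromethyl group, a single bond to O1 and a double bond to N3, and N3 bears one hydrogen. O1 links C7 to C6. C6 is a stereocentre as drawn: it holds one hydrogen, C5, and the dioxolane ring, attached through the ring carbon between the two ring oxygens. C5 is doubly bonded to C8, a methylene end.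

And on the right? An amide, in which N3 bears one hydrogen and C8. Which bonds are new, and which are gone? N3-C8 forms, joining the nitrogen to the methylene end, and O1-C6 breaks. At the other two atoms of the imidate unit, C7-O1 rises to a double bond and N3-C7 drops to a single bond. Along the carbon chain, C6-C5 rises to a double bond and C5-C8 drops to a single bond. What do you find at C6 on the product side? It is an alkene carbon with one hydrogen and the dioxolane ring, and the drawing places that ring and C8 cis across the C6-C5 double bond. C8 now stands as a methylene group between N3 and C5.

A reaction energy is the difference between the reactant and the product, each at its lowest located minimum; the energies are electronic, in the gas phase; both levels are run on one set of geometries, from B3LYP-D3(BJ)/def2-SVP. At B3LYP-D3(BJ)/def2-SVP this step's reaction energy is -20.8 kcal/mol; at ωB97M-V/def2-TZVP it is -16.4 kcal/mol, a shift of +4.4 kcal/mol. Over 279 counted steps of this class, shifts run from +0.6 kcal/mol to +4.7 kcal/mol in eight cases of ten, with a median of +2.6 kcal/mol; this step, one of those counted, lies inside that span. With a further step of this class in hand, the reaction energy at ωB97M-V/def2-TZVP is estimated as the one at B3LYP-D3(BJ)/def2-SVP plus 2.6 kcal/mol, usually to within 2.1 kcal/mol, as far as that span reaches from the median; what the margin covers is the shift's spread among the counted steps, not the error of either level. For this step the rule yields -20.8 kcal/mol plus 2.6 kcal/mol, that is -18.2 kcal/mol, where ωB97M-V/def2-TZVP gives -16.4 kcal/mol; the difference, 1.8 kcal/mol, is inside the margin.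

How often such an estimate holds was counted on some computed cases of the class; for further cases it may hold less often.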